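`FC(F)(F)c1cccc([C@H:2]([CH:9]=[CH2:8])[S:4][C:7]#[N:6])c1>>FC(F)(F)c1cccc(/[CH:2]=[CH:9]/[CH2:8][N:6]=[C:7]=[S:4])c1`

`C1CCC([C@@H:2]([CH:9]=[CH2:8])[S:4][C:7]#[N:6])C1>>C1CCC(/[CH:2]=[CH:9]/[CH2:8][N:6]=[C:7]=[S:4])C1`

One class holds both reactions shown: taken from left to right as drawn, either one is a [3,3]-sigmatropic rearrangement of an allylic cyanate or thiocyanate to an isocyanate or isothiocyanate.

The 3-(trifluoromethyl)phenyl member and the cyclopentyl member both have the same six atoms at their working end: C2, C9 and C8 of the allyl unit, and S4, C7 and N6 of the thiocyanate. On the left-hand side of each reaction stands the thiocyanate. C2 carries S4, S4 carries C7, and C7 is triply bonded to N6. C2 also carries C9, which is double-bonded to the terminal methylene carbon C8. On the right-hand side stands the isothiocyanate, in which a chain of C2, C9, C8, N6, C7 and S4 runs from one end to the other.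

The right-hand side has a new bond, N6-C8, and S4-C2 is lost. C7-S4 rises to a double bond and N6-C7 drops to a double bond. C2-C9 rises to a double bond, drawn trans, and C9-C8 drops to a single bond.

The one group that changes is the group on C2. In the 3-(trifluoromethyl)phenyl member it is a benzene ring with a trifluoromethyl group at the meta position. In the cyclopentyl member it is a saturated five-membered ring, joined through one of its carbons. On the left-hand side this group sits directly on C2, an atom whose bonds change, and next to C9. On the right-hand side it is on C2 again, now an alkene carbon, with C9 between it and C8.

Both reaction energies are defined alike: the difference between the reactant and the product, each at its lowest located minimum, with the left-hand side subtracted; lower means further towards the negative; at 1.0 kcal/mol or less apart, two reaction energies are too close to call; only the medium changes; the reaction energies stay electronic and at B3LYP-D3(BJ)/def2-SVP; the structures of reactants and products were optimised once, in the gas phase, and both media use them.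

Taken in the gas phase, the reaction energy is -17.4 kcal/mol in the 3-(trifluoromethyl)phenyl member's case and -12.3 kcal/mol in the cyclopentyl member's; the difference comes to 5.1 kcal/mol, and the lower value belongs to the 3-(trifluoromethyl)phenyl member.

In a conductor-like polarizable continuum model of acetonitrile the reaction energy of the 3-(trifluoromethyl)phenyl member is -15.7 kcal/mol and that of the cyclopentyl member -10.1 kcal/mol, so that the 3-(trifluoromethyl)phenyl member lies 5.6 kcal/mol lower.

The cyclopentyl member's reaction energy less the 3-(trifluoromethyl)phenyl member's equals the energy of an exchange on paper, in which the cyclopentyl member's reaction runs forwards and the 3-(trifluoromethyl)phenyl member's backwards.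

Putting the conductor-like model of acetonitrile in place of the gas phase shifts the 3-(trifluoromethyl)phenyl member's reaction energy by +1.7 kcal/mol and the cyclopentyl member's by +2.2 kcal/mol; the difference reads +5.1 kcal/mol in the gas phase and +5.6 kcal/mol in the conductor-like model of acetonitrile and so changes by 0.5 kcal/mol.

For 205 pairs from 147 reactions of the class, a reaction energy shifts by 2.8 kcal/mol in the median, a difference by 0.5 kcal/mol (sizes only); eight in ten differences change by 1.0 kcal/mol at most; for the 151 pairs that can be ranked in the gas phase, the ranking in the conductor-like model of acetonitrile is the same in 136, reversed in none and too close to call in 15; this pair was itself counted.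

Given a further pair from this class, take the difference as it stands in the gas phase and use that value in the conductor-like model of acetonitrile: eight pairs out of ten stay within 1.0 kcal/mol; the ranking is kept in 136 of 151 ranked pairs; one reaction energy alone shifts by 2.8 kcal/mol in the median, at least double the 0.5 kcal/mol of a difference; the accuracy of the continuum model is not what these counts test.

The rule, applied to this pair, misses by 0.5 kcal/mol, within the 1.0 kcal/mol allowed; the ranking is the same both times: the 3-(trifluoromethyl)phenyl member lies lower in the gas phase and in the conductor-like model of acetonitrile.

How often such an estimate holds was counted on some computed cases of the class; for further cases it may hold less often.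

B3LYP-D3(BJ)/def2-SVP puts the gas-phase reaction energies too low: on the same geometries ωB97M-V/def2-TZVP gives -8.1 kcal/mol for the 3-(trifluoromethyl)phenyl member and -4.4 kcal/mol for the cyclopentyl member.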